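`O=[C:4]1N[CH:1]=[C:5](O)C[O:2]1`

A carbonyl oxygen sits on C4 and a hydroxyl group sits on C5 in the step drawn as `O=[C:4]1N[CH:1]=[C:5](O)C[O:2]1>>O=[C:4]1N[CH:1]1[C:5]1(O)C[O:2]1`. The steps of one class all share one pattern of changing bonds between the same elements; in this step a carbon-carbon bond forms, a carbon-oxygen bond forms, a carbon-oxygen bond breaks and a carbon-carbon double bond becomes a single bond; the members are steps that start from one molecule, taken from a public data set and computed anew. Of a structure only the changing bonds, and which of them have an atom in common, decide on membership; 10 non-hydrogen atoms is the largest member's size. The reactant is a six-membered cyclic carbamate. C4 is bonded to the ring nitrogen and to the ring oxygen O2. The nitrogen carries one hydrogen and links C4 to C1. C1 also bears one hydrogen and is doubly bonded to C5, which makes the C1-C5 unit an enol. The remaining ring position, next to C5, is a methylene carbon, and this carbon is bonded to O2. In the step, C4-O2 breaks, C4-C1 forms, C5-O2 forms, and C1-C5 drops to a single bond. At the saddle point, C1, C4, O2 and C5 form a ring of four atoms. The product is new in its two three-membered rings, which are linked through C1-C5. C4, the nitrogen and C1 make up one ring, a lactam in which C1 bears one hydrogen. C5, the methylene carbon and O2 make up the other ring, an epoxide with the hydroxyl group on C5. Measured from the minimum at the reactant end of the path, the two barriers share one level, B3LYP-D3(BJ)/def2-SVP in the gas phase, which also gave geometries and harmonic frequencies; in this class one molecule passes through the saddle point. To the electronic barrier is added the change in zero-point energy, the energy that a molecule's vibrations keep even at absolute zero. -3.2 kcal/mol: that is the correction of this step, whose barrier is 90.9 kcal/mol in electronic energy and 87.7 kcal/mol with zero-point energy. 120 steps of the class are counted: their median correction is -2.5 kcal/mol, and four of five run from -3.4 kcal/mol to -1.7 kcal/mol; this step's correction lies inside that range. An estimate for a further step of the class: its electronic barrier with 2.5 kcal/mol taken off, give or take 0.9 kcal/mol; at least four counted steps in five bear that out. What the median correction gives here, 88.4 kcal/mol, misses the computed 87.7 kcal/mol by 0.7 kcal/mol: inside the margin.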